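`O=[N+]([O-])c1cccc([C@H:5]2[CH:7]=[CH:9][CH2:8][S@@:2](=O)[O:6]2)c1>>O=[N+]([O-])c1cccc(/[CH:5]=[CH:7]\[CH:9]=[CH2:8])c1.O=[S:2]=[O:6]`

`O=[S@@:2]1[CH2:8][CH:9]=[CH:7][C@H:5](Cc2ccccc2)[O:6]1>>O=[S:2]=[O:6].c1ccc(C/[CH:5]=[CH:7]\[CH:9]=[CH2:8])cc1`

One class holds both reactions shown: taken from left to right as drawn, either one is a retro-hetero-Diels-Alder loss of sulfur dioxide from a sultine to a diene.

Same in both: the left-hand side is one molecule, a six-membered ring of S2, O6, C5, C7, C9 and C8, with a double bond between C7 and C9 and a second oxygen on S2 outside the ring. The right-hand side is two molecules in both: sulfur dioxide, which holds S2 and O6, and an open diene with the carbon chain C5, C7, C9, C8. Between the two sides, C8-S2 breaks and C5-O6 breaks. C9-C7 drops to a single bond. C8-C9 rises to a double bond, C7-C5 rises to a double bond, and O6-S2 rises to a double bond as well. The left-hand side has stereocentres at C5 and S2; the right-hand side has none.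

The one thing changed is the group on C5, and C5 is itself an atom whose bonds change. On the left it is the ring carbon bonded to O6, on the right the end of the diene that carries the group. In the 3-nitrophenyl member, an aryl ring is bonded straight to C5 on both sides, and its nitro group stands meta to that attachment, further off from the atoms whose bonds change. In the benzyl member, the atom bonded to C5 on both sides is a methylene carbon, and the phenyl ring sits on that methylene, one bond further out.

Lower means further towards the negative; at 1.0 kcal/mol or less apart, two reaction energies are too close to call; for both members the reaction energy is taken between the separate, relaxed molecules of the two sides, right-hand side less left-hand side; structures are not part of the comparison: reactants and products are those optimised at B3LYP-D3(BJ)/def2-SVP for both levels; neither the kind of energy nor the medium changes: each number is an electronic reaction energy in the gas phase.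

The 3-nitrophenyl member's reaction energy at B3LYP/def2-SVP amounts to 4.4 kcal/mol, the benzyl member's to 9.8 kcal/mol: a difference of 5.4 kcal/mol, and the 3-nitrophenyl member lies lower.

At B3LYP-D3(BJ)/def2-SVP the reaction energy of the 3-nitrophenyl member is 12.2 kcal/mol and that of the benzyl member 18.2 kcal/mol: the 3-nitrophenyl member is lower in reaction energy by 6.0 kcal/mol.

The benzyl member's reaction energy less the 3-nitrophenyl member's equals the energy of an exchange on paper, in which the benzyl member's reaction runs forwards and the 3-nitrophenyl member's backwards.

The step from B3LYP/def2-SVP to B3LYP-D3(BJ)/def2-SVP changes the reaction energy of the 3-nitrophenyl member by +7.8 kcal/mol and that of the benzyl member by +8.4 kcal/mol; the difference between the two changes by 0.6 kcal/mol, from +5.4 kcal/mol to +6.0 kcal/mol.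

From 221 reactions of this class 240 pairs were formed and counted: by size, reaction energies shift by 7.8 kcal/mol in the median and differences change by 0.2 kcal/mol; eight in ten differences change by no more than 0.8 kcal/mol; 129 pairs can be ranked at B3LYP/def2-SVP, and at B3LYP-D3(BJ)/def2-SVP the ranking is unchanged in 121, reversed in none and lost, as too close, in 8; this pair was itself counted.

In the case of one more pair from this class, the difference at B3LYP-D3(BJ)/def2-SVP can be put equal to the one at B3LYP/def2-SVP, a rule that is off by 0.8 kcal/mol or less eight times out of ten; the lower member stays the lower in 121 of 129 pairs that can be ranked; the 0.2 kcal/mol of a difference compares with 7.8 kcal/mol for a reaction energy on its own: at least double; the accuracy of either level is not what these counts test.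

This pair's own difference changes by 0.6 kcal/mol between the two settings, within the rule's 0.8 kcal/mol; at B3LYP/def2-SVP as at B3LYP-D3(BJ)/def2-SVP, the lower reaction energy belongs to the 3-nitrophenyl member.

How often such an estimate holds was counted on some computed cases of the class; for further cases it may hold less often.

A basis as small as def2-SVP describes oxidised sulfur poorly. With the geometries unchanged, a better level, ωB97M-V/def2-TZVP, gives reaction energies of +7.0 kcal/mol for the 3-nitrophenyl member and +11.4 kcal/mol for the benzyl member.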